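The drawing puts a methyl and an amino group on the carbonyl carbon of one molecule, and a carbon with two methyl groups next to the nitrogen of a small ring in the other: `C[C:9](N)=[O:1].CC1(C)[NH:5][CH2:6]1>>CC1(C)[N:5]=[CH:6]1.C[CH:9](N)[OH:1]`. This step is classed by the bonds that change in it: a carbon-hydrogen bond forms, a hydrogen-oxygen bond forms, a carbon-hydrogen bond breaks, a hydrogen-nitrogen bond breaks, a carbon-nitrogen single bond becomes a double bond and a carbon-oxygen double bond becomes a single bond; the other members are steps that start from two molecules, taken from a public data set and computed anew, that share this pattern. Membership goes by the changing bonds and by which of them share an atom, not by what else the molecules bear; the largest member has 9 non-hydrogen atoms.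

Acetamide supplies the C9-O1 double bond, and O1 carries no hydrogen. The partner is an aziridine, a saturated three-membered ring of N5, C6 and the dimethyl carbon; N5 bears H5, and C6 bears H6 and one further hydrogen. Two hydrogens change partners. H5 passes from nitrogen to oxygen: N5-H5 breaks and H5-O1 forms. H6 passes from carbon to carbon: C6-H6 breaks and H6-C9 forms. C6-N5 rises to a double bond, and C9-O1 drops to a single bond. At the saddle point the reacting atoms form a ring of six atoms: C9, O1, H5, N5, C6 and H6. New in the products are a double bond inside the three-membered ring, where N5 now bears no hydrogen and C6 bears one, and a hydroxyl group on C9, which now bears the former H6 as well.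

Gas phase, electronic energies, barriers from the separated molecules; the geometries come from B3LYP-D3(BJ)/def2-SVP. 52.7 kcal/mol at B3LYP-D3(BJ)/def2-SVP, 61.7 kcal/mol at ωB97M-V/def2-TZVP: this step's barrier moves by +9.0 kcal/mol between the two. Among the 47 steps of its class computed alike the median move is +9.7 kcal/mol; between +8.6 kcal/mol and +10.5 kcal/mol lie eight of ten: this step lies inside that span. The barrier at ωB97M-V/def2-TZVP of a next step computed alike is estimated by its barrier at B3LYP-D3(BJ)/def2-SVP with the class's median added, give or take 1.1 kcal/mol: of the steps counted, eight of ten or more bear that out. Taken as it is, this step's barrier at B3LYP-D3(BJ)/def2-SVP misses the one at ωB97M-V/def2-TZVP by 9.0 kcal/mol; once the median is added the distance is 0.7 kcal/mol (the sum: 62.4 kcal/mol): within the allowance. This step is itself among the 47 steps counted.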